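`CS[C:4](=[S:2])[O:8][C@H:1](C(C)(C)C)[CH2:9][N+](=O)[O-]`

At the saddle point of this reaction the reacting atoms form a ring of six atoms, S2, C4, O8, C1, C9 and H9, and the reaction as drawn is `CS[C:4](=[S:2])[O:8][C@H:1](C(C)(C)C)[CH2:9][N+](=O)[O-]>>CS[C:4]([SH:2])=[O:8].CC(C)(C)/[CH:1]=[CH:9]/[N+](=O)[O-]`. Start on the left, with the reactant `CS[C:4](=[S:2])[O:8][C@@H:1]([CH2:9][N+](=O)[O-])C(C)(C)C`. C1 is a stereocentre: it carries a hydrogen, the tert-butyl group, O8 and C9. C9 is a methylene carbon that carries the nitro group, and one of its two hydrogens is H9. O8 links C1 to C4, and C4 carries S2 as a double-bonded sulfur along with the methylthio group. So the C4 end of the molecule is a carbon with one oxygen and two sulfurs on it.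

Now walk round the ring. From S2 go to C4, from C4 to O8, from O8 to C1, from C1 to C9, from C9 to H9, and H9 back to S2 closes the count; the reactant has no bond there.

On the right stand two molecules, the nitroalkene `CC(C)(C)/[CH:1]=[CH:9]/[N+](=O)[O-]` and the fragment `CS[C:4](=[O:8])[SH:2]`. Set them beside the reactant and the bookkeeping is plain. S2 has taken H9 from C9: H9-S2 forms and H9-C9 breaks. C1-O8 breaks, which parts the C4 end from the carbon skeleton. C9-C1 rises to a double bond, and that double bond carries the tert-butyl group at C1 and the nitro group at C9. O8 stays on C4: O8-C4 rises to a double bond, while C4-S2 drops to a single bond. The sulfur that was double-bonded to carbon ends as a thiol sulfur, and the oxygen that was a single-bonded link ends as a carbonyl oxygen. C1 is an alkene carbon in the product, and the stereocentre is gone. The nitro group keeps its drawn formal charges on both sides, and the tert-butyl and methylthio groups take no part in the bond changes.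

What does it cost to pass through that ring?

Each number in a solvent rests on single points at the gas-phase geometries, in electronic energy at B3LYP-D3(BJ)/def2-SVP, and is set against the gas phase; the barrier is counted from the minimum at the reactant end of the path; up to 0.5 kcal/mol counts as about the same. The calculation gives this step a barrier of 25.7 kcal/mol in the gas phase. For acetonitrile, the conductor-like model lowers the barrier by 0.9 kcal/mol; SMD lowers it by 0.8 kcal/mol. For toluene, the conductor-like model lowers the barrier by 0.5 kcal/mol; SMD lowers it by 0.5 kcal/mol: both count as about the same as in the gas phase. In the conductor-like model the barrier comes out about the same in acetonitrile and in toluene: 0.4 kcal/mol apart. Charges are IAO charges. The named atoms are S2, C4, O8, C1, C9 and H9: H9-S2 forms, H9-C9 breaks, C1-O8 breaks, C9-C1 rises to a double bond, O8-C4 rises to a double bond and C4-S2 drops to a single bond. The named atoms bear 0.18 e more charge, whatever its sign, at the transition state than at the reactant end of the path. Take 100 steps computed alike whose named atoms bear over 0.10 e more charge, signs aside, at the transition state: acetonitrile in the conductor-like model lowers the barrier in 64 of them, leaves it about the same in 21 and raises it in 15; this step is among the 64 with the lower barrier; in SMD acetonitrile lowers this step's barrier.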